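Student: How high is the barrier of this step, and does "the barrier" mean one single number?

Tutor: Let us start with the drawing, since everything else grows out of it: `Clc1ccc([C:9]#[N+:4][S-:1])cc1.c1csc([C:6]#[CH:8])c1>>Clc1ccc(-[c:9]2[n:4][s:1][c:6](-c3cccs3)[cH:8]2)cc1`. On the left, C9 carries the chlorophenyl ring and is triple-bonded to N4. N4 in turn carries S1, with the formal positive charge on N4 and the formal negative charge on S1. In the partner, C6 carries the thienyl ring, while C8 is the terminal alkyne carbon with its hydrogen. On the right, C9-C8 and S1-C6 are new bonds. S1 now sits on the carbon that bears the thienyl ring, and C9, still with its chlorophenyl ring, sits on the carbon that keeps the hydrogen. The product holds a five-membered ring.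

The step drawn here, read from left to right, is a 1,3-dipolar cycloaddition of a nitrile sulfide to an alkyne.

Now look ahead, as someone with only these structures would. The forecaster reasoned that the sulfur end would be soft and the dipole only weakly stabilised. It reasoned that such a dipole would be reactive. The forecaster reasoned that two pi bonds would become two sigma bonds. It reasoned that the new ring would be a gain and that the starting dipole would be a high-energy species. The forecaster concluded that the step should release energy.

Next we need a convention for the numbers: barriers are counted from the separated molecules; unless something else is named they are given in electronic energy, in the gas phase, at ωB97M-V/def2-TZVP//B3LYP-D3(BJ)/def2-SVP. On that footing, the calculation gives an 11.6 kcal/mol barrier in electronic energy above the separated molecules at ωB97M-V/def2-TZVP//B3LYP-D3(BJ)/def2-SVP in the gas phase. The blind forecast of 12.0 kcal/mol for the barrier in electronic energy above the separated molecules at ωB97M-V/def2-TZVP//B3LYP-D3(BJ)/def2-SVP in the gas phase lies 0.4 kcal/mol over the calculated value and counts as a hit.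

Student: Does another level give the same figure?

Tutor: Here they are side by side. With the saddle point and the minima on both sides kept as optimised at B3LYP-D3(BJ)/def2-SVP, the barrier in electronic energy above the separated molecules in the gas phase comes to 6.9 kcal/mol at B3LYP-D3(BJ)/def2-SVP, 11.4 kcal/mol at M06-2X/6-31G(d), 13.2 kcal/mol at M06-2X/def2-TZVP, 8.6 kcal/mol at PBE0-D3(BJ)/def2-TZVP and 11.6 kcal/mol at ωB97M-V/def2-TZVP. Now take the level of the geometry as the reference for each shift. In electronic energy in the gas phase, the change from B3LYP-D3(BJ)/def2-SVP to M06-2X/6-31G(d)//B3LYP-D3(BJ)/def2-SVP raises the barrier, counted from the separated molecules, by 4.5 kcal/mol. Next, in electronic energy in the gas phase, the change from B3LYP-D3(BJ)/def2-SVP to M06-2X/def2-TZVP//B3LYP-D3(BJ)/def2-SVP raises the barrier, counted from the separated molecules, by 6.4 kcal/mol. Finally, in electronic energy in the gas phase, the change from B3LYP-D3(BJ)/def2-SVP to PBE0-D3(BJ)/def2-TZVP//B3LYP-D3(BJ)/def2-SVP raises the barrier, counted from the separated molecules, by 1.7 kcal/mol.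

Student: And where does the step lead?

Tutor: It ends at a -78.8 kcal/mol reaction energy in electronic energy between the minima at the two ends of the path at ωB97M-V/def2-TZVP//B3LYP-D3(BJ)/def2-SVP in the gas phase. The geometry's own level gives a -70.1 kcal/mol reaction energy in electronic energy between the minima at the two ends of the path at B3LYP-D3(BJ)/def2-SVP in the gas phase. The calculation also finds a -87.3 kcal/mol reaction energy in electronic energy between the separate, relaxed molecules of the two sides at ωB97M-V/def2-TZVP//B3LYP-D3(BJ)/def2-SVP in the gas phase. The blind forecast of -72.0 kcal/mol for the reaction energy in electronic energy between the separate, relaxed molecules of the two sides at ωB97M-V/def2-TZVP//B3LYP-D3(BJ)/def2-SVP in the gas phase lies 15.3 kcal/mol over the calculated value.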